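Two bonds have to be made in `Cl[C:5]#[N+:6][O-:9].CCN(C)[C:2]#[N:3]>>CCN(C)[c:2]1[o:9][n:6][c:5](Cl)[n:3]1`: C5-N3 and O9-C2. No bond breaks outright in this drawing, and I start with what the drawing tells me. On the left stands the partner with the chlorine: C5 carries the chlorine and is triply bonded to N6, N6 carries a positive charge, and O9, bonded to N6, carries a negative one. In the other partner, C2 carries a nitrogen with an ethyl and a methyl group, and C2 is triply bonded to N3. On the right is a ring of five atoms. Going round it, the atoms are C2, O9, N6, C5 and N3, with the chlorine on C5 and the ethyl-methyl nitrogen on C2. The partner with the chlorine brings three ring atoms and the other partner brings two. C5 and O9 are the two ends of the first chain, C2 and N3 the two ends of the second, and each end finds its new neighbour across the gap: C5 goes to N3, O9 goes to C2. Both triple bonds, C5-N6 and N3-C2, end up as bonds of that ring. N6-O9 is drawn on both sides, as the ring link between those two atoms.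

The step drawn here, read from left to right, is a 1,3-dipolar cycloaddition of a nitrile oxide to a nitrile.

What the drawing cannot tell me is how the two new bonds get made, and for that I turn to the calculation. What follows is electronic energy at B3LYP-D3(BJ)/def2-SVP in the gas phase wherever nothing else is named, with each barrier counted from the complex of the two partners. Charges are IAO charges and bond orders are Wiberg bond orders in the IAO basis.

With both new bonds in view, where on the way does the transition state lie? The transition state comes at 21% of the stretch of the path in which the bonds change. At that point I look at C5-N3 and O9-C2. At 21% of the stretch of the path in which the bonds change the electronic energy at B3LYP-D3(BJ)/def2-SVP in the gas phase is 12.6 kcal/mol above the complex of the two partners, with C5-N3 at 2.05 Å (bond order 0.28), O9-C2 at 2.49 Å (0.14). The climb to the transition state comes out as a 12.6 kcal/mol barrier in electronic energy above the complex of the two partners at B3LYP-D3(BJ)/def2-SVP in the gas phase. Beside it stands a 14.9 kcal/mol barrier in electronic energy above the complex of the two partners at ωB97M-V/def2-TZVP//B3LYP-D3(BJ)/def2-SVP in the gas phase.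

How far have the two forming bonds come at that point? The two forming bonds have made 17% of their change in bond order at the transition state, on average: by that measure (under 40% early, over 60% late) it is early; where it lies on the way, in per cent of the stretch, is another measure. And do C5-N3 and O9-C2 change together or one after the other? Along the path C5-N3 changes before O9-C2. The path runs in one stage.

For the next look I stay with C5-N3 and O9-C2. At 48% of the stretch of the path in which the bonds change the electronic energy at B3LYP-D3(BJ)/def2-SVP in the gas phase is 1.7 kcal/mol below the complex of the two partners, with C5-N3 at 1.64 Å (bond order 0.81), O9-C2 at 2.22 Å (0.38). The point at 48% of that stretch is not the path's end: its energy stands 64.8 kcal/mol above the minimum at the product end of the path. Over the path as a whole, the calculation gives a reaction energy of -66.5 kcal/mol in electronic energy between the minima at the two ends of the path at B3LYP-D3(BJ)/def2-SVP in the gas phase.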